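`C[C:7](=O)[NH:2]/[CH:3]=[C:8](/C)N`

C8 carries a free amino group and a methyl group. C3, next to it, carries one hydrogen and is double-bonded to C8. N2 stands on C3 and carries one hydrogen of its own. On the other side of N2 sits C7, an acetyl carbon with its methyl group and its carbonyl oxygen. That is everything near the reacting atoms. I write the step down: `C[C:7](=O)[NH:2]/[CH:3]=[C:8](/C)N>>[H]/[N:2]=[CH:3]/[C:8](C)(N)[C:7](C)=O`.

I compare the two sides. On the left, C7 is bonded to N2. On the right, C7 is bonded to C8, and N2 keeps only C3 and its hydrogen. So the acetyl group moves from N2 to C8. C7-C8 forms. N2-C7 breaks. N2-C3 rises to a double bond. C8-C3 drops to a single bond. The double bond of the reactant stands between C3 and C8, and the double bond of the product stands between N2 and C3. The carbonyl stays on C7 on both sides, and its oxygen is not among the bonds that change. C8 ends up with four groups on it: the amino group, the methyl group, C3 and C7. At the transition state the reacting atoms N2, C3, C8 and C7 form a ring of four atoms.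

What would one expect from these groups? The forecaster reasoned that C8 would be the nucleophilic end of the enamine, pushed by its amino group, but that premise is mistaken: the amino group on C8 pushes electron density onto the far carbon, C3. It expected the carbonyl carbon C7 to act as the electrophile. The forecaster thought N2 would damp that electrophile by donating into C7. The forecaster inferred that C7-C8 would form ahead of the loss of N2-C7. It reasoned that N2 would depart only after the attack on the carbonyl. The forecaster pictured two stages on the path: attack, then ring opening.

The height of the barrier was a separate question. The forecaster argued that the four-membered cycle would cost energy. It argued that the conjugation of the amide and of the enamine would be given up on the way. From its mistaken premise about the nucleophilic end, it thought the amino group on C8 would lower the cost of the attack. It expected the product to be stable enough to help. The forecaster judged the height of the barrier from these costs and savings. The forecaster expected C7-C8 to be substantially formed at the transition state and N2-C7 to be only beginning to stretch. The forecaster concluded that this transition state would be central.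

Now to the calculation. The level is B3LYP-D3(BJ)/def2-SVP in the gas phase and the energies are given in electronic energy, unless something else is named; a barrier is counted from the minimum at the reactant end of the path. By bond order is meant the Wiberg bond order in the IAO basis.

I fix my eye on C7 and its two partners, C8 and N2. The place to stop is on the climb. 49% into the stretch of the path in which the bonds change, the electronic energy at B3LYP-D3(BJ)/def2-SVP in the gas phase stands at 62.1 kcal/mol above the minimum at the reactant end of the path; C7-C8 is 2.10 Å long (bond order 0.33), N2-C7 is 1.51 Å long (0.88).

Where is the top? The transition state comes at 57% of the stretch of the path in which the bonds change. How high is it? The climb comes out as a barrier in electronic energy above the minimum at the reactant end of the path at B3LYP-D3(BJ)/def2-SVP in the gas phase that comes to 64.7 kcal/mol. Beside it stands a barrier in electronic energy above the minimum at the reactant end of the path at ωB97M-V/def2-TZVP//B3LYP-D3(BJ)/def2-SVP in the gas phase that comes to 65.2 kcal/mol. The blind forecast of 36.0 kcal/mol for the barrier in electronic energy above the minimum at the reactant end of the path at B3LYP-D3(BJ)/def2-SVP in the gas phase lies 28.7 kcal/mol under the calculated value. On the place of the saddle point, the blind forecast that the transition state would be central holds: judged by how far the bond changes have come, the transition state is central.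

Do the two bonds change together or one after the other? I take the mark of each bond in turn. C7-C8 reaches half of its change at 56% of the stretch of the path in which the bonds change. N2-C7 reaches half of its change at 67% of that stretch. The blind forecast that C7-C8 would change before N2-C7 along the path has the numbers leaning its way: they put C7-C8 ahead, though not by enough on every measure for a firm call. And the shape of the whole path? The forecast that the path would run in two stages does not hold: the path has a single stage.

I go on past the top and keep watching the same two bonds. 98% into the stretch of the path in which the bonds change, the electronic energy at B3LYP-D3(BJ)/def2-SVP in the gas phase stands at 32.9 kcal/mol above the minimum at the reactant end of the path; C7-C8 is 1.61 Å long (bond order 0.87), N2-C7 is 2.20 Å long (0.09). At 98% of that stretch the path is not yet at its end: the energy there lies 11.9 kcal/mol above the minimum at the product end of the path. The whole step carries a reaction energy in electronic energy between the minima at the two ends of the path at B3LYP-D3(BJ)/def2-SVP in the gas phase that comes to 21.0 kcal/mol.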